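`c1ccc(C2([S@H+:7][SiH2-:5])CC2)cc1`

The bonds at stake are Si5-H7 and S7-H7, with the silicon and the sulfur labelled in the drawn reaction `c1ccc(C2([S@H+:7][SiH2-:5])CC2)cc1>>c1ccc(C2([S:7][SiH3:5])CC2)cc1`. As drawn, from left to right, this step is a shift of a hydrogen from sulfur to silicon in the Lewis adduct of a silylene with a single thiol molecule, the second half of the insertion into the S-H bond, computed in the gas phase. Reading the two sides against each other, S7-H7 breaks and Si5-H7 forms, while S7 and Si5 stay joined to each other as drawn. Si5 carries two hydrogens of its own, and H7 becomes its third. S7 also holds a carbon of a three-membered ring, and that same ring carbon bears a phenyl group. None of this tells a careful reader what the moving hydrogen looks like halfway across, so the questions have to be put one at a time.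

How long are the two bonds at the saddle point? The path opens with an S7-H7 distance of 1.35 Å at the reactant end of the path, and it closes with an Si5-H7 distance of 1.49 Å at the product end of the path. Between these ends stands the saddle point, with 1.66 Å for Si5-H7 and 1.61 Å for S7-H7 at the transition state.

Distances between different pairs of atoms are a poor yardstick for progress, and a second measure is needed. By bond order is meant the Wiberg bond order in the IAO basis, by charge the IAO charge, at B3LYP-D3(BJ)/def2-SVP. How far has each bond come? The calculation finds Si5-H7 with a bond order of 0.52 at the transition state and S7-H7 with a bond order of 0.45. Si5-H7 has made 56% of its change in bond order, and S7-H7 has made 56% of its change in bond order. Is either bond further on? At the transition state, Si5-H7 and S7-H7 are about equally far along. Where on the way from reactant to product does this point lie? The transition state is central. Along the path the bonds change in one stage.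

The drawing puts a formal plus on S7 and a formal minus on Si5. Does the computed charge distribution carry those signs? The path opens with Si5 with a charge of -0.08 e at the reactant end of the path and S7 with a charge of 0.23 e. Next come Si5 with a charge of 0.16 e at the transition state and S7 with a charge of -0.01 e.

What remains is the energy, and its terms need stating: unless the sentence names something else, read every energy as free energy (low modes after Grimme, 1 atm) at ωB97M-V/def2-TZVP on geometries from B3LYP-D3(BJ)/def2-SVP in the gas phase and every barrier as measured from the reactant at its lowest located minimum. How high is the climb to the saddle point? The calculation gives a barrier that comes to 17.6 kcal/mol above the reactant at its lowest located minimum, in free energy (low modes after Grimme, 1 atm) at ωB97M-V/def2-TZVP//B3LYP-D3(BJ)/def2-SVP in the gas phase. And where does the step end? It closes with a reaction energy that comes to -44.2 kcal/mol between the reactant and the product, each at its lowest located minimum, in free energy (low modes after Grimme, 1 atm) at ωB97M-V/def2-TZVP//B3LYP-D3(BJ)/def2-SVP in the gas phase.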